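`COc1ccccc1[C:2]1=[C:3](C)[CH2:1][S:5](=O)(=O)[CH2:8]1`

A: The ring carbon C2 carries a phenyl ring with a methoxy group on the position beside the point of attachment, its neighbour C3 carries a methyl group, and the sulfur S5 carries two oxygens: `COc1ccccc1[C:2]1=[C:3](C)[CH2:1][S:5](=O)(=O)[CH2:8]1>>COc1ccccc1[C:2]([C:3](C)=[CH2:1])=[CH2:8].O=[S:5]=O`.

B: What does the ring on the left of that arrow consist of?

A: It has five members: S5, C1, C3, C2 and C8. C1 and C8 are methylene carbons, each bonded to S5, and C2 and C3 share the one double bond of the ring.

B: And on the right?

A: Two molecules: the diene `C=C(C)C(=C)c1ccccc1OC` and sulfur dioxide, `O=[S:5]=O`. The five-membered ring is gone, and S5 leaves with both of its oxygens.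

B: Which bonds have to go, then?

A: C1-S5 breaks and C8-S5 breaks. Those are the two bonds that S5 has to carbon. No bond forms between atoms that were unbonded on the left.

B: What becomes of the carbon skeleton?

A: The chain C1, C3, C2, C8 stays connected, four carbons long. C1-C3 rises to a double bond, C2-C8 rises to a double bond, and C3-C2 drops to a single bond. So the one double bond of the ring becomes two double bonds at the ends of the chain.

B: Do the substituents take part in any of this?

A: No bond to the methyl group or to the aryl ring changes. They stay on C3 and C2, which are the two inner carbons of the diene.

B: Are the two methylene ends alike?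

A: As drawn they are distinct. C1 stands beside C3 and its methyl group, and C8 stands beside C2 and its aryl ring.

B: What does it cost to get S5 out?

A: Energies are electronic, at B3LYP-D3(BJ)/def2-SVP; the barrier is counted from the minimum at the reactant end of the path; each number in a solvent rests on single points at the gas-phase geometries and is set against the gas phase; 0.5 kcal/mol or less counts as about the same. For this loss of sulfur dioxide from `COc1ccccc1C1=C(C)CS(=O)(=O)C1` the calculation finds a barrier of 20.1 kcal/mol in the gas phase.

B: With the conductor-like model, acetonitrile raises the barrier by 1.7 kcal/mol; toluene raises it by 1.0 kcal/mol. With SMD, acetonitrile raises the barrier by 2.0 kcal/mol; toluene raises it by 1.3 kcal/mol.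

A: For each solvent the two continuum models, the conductor-like one and SMD, give barriers within 0.5 kcal/mol of each other.

B: By charge is meant the IAO charge.

A: The labelled atoms are C1, C2, C3, C8 and S5 as drawn: C1-S5 and C8-S5 break, C1-C3 and C2-C8 rise to double bonds, and C3-C2 drops to a single bond. The labelled atoms bear 0.62 e less charge, whatever its sign, at the transition state than at the reactant end of the path. Take 100 steps computed alike whose labelled atoms bear over 0.10 e less charge, signs aside, at the transition state: acetonitrile in the conductor-like model lowers the barrier in 31 of them, leaves it about the same in 36 and raises it in 33; this step is among the 33 with the higher barrier; in SMD acetonitrile raises this step's barrier. This step's gas-phase barrier is better taken from ωB97M-V/def2-TZVP, which on the same geometries gives 35.1 kcal/mol.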